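Notes to self on this step, starting from the drawings. The partners are propane, `C[CH2:7]C`, and a small chain, `[H]/[N:1]=[CH:8]/[N:2]=[C:6]=C`. In propane the reacting carbon is C7, the middle one, with a methyl group on either side and the hydrogen H7 on it. In the other partner N1 is an imine nitrogen that bears its own hydrogen and is double-bonded to C8. C8 bears one hydrogen and is singly bonded to N2. N2 is double-bonded to C6, and C6 is in turn double-bonded to a terminal methylene end, so C6 is the middle atom of a cumulated unit.

The product is `C=[C:6](/[N:2]=[CH:8]\[NH2:1])[CH:7](C)C`. Reading the two sides against each other: C7-C6 forms, N1-H7 forms, C7-H7 breaks. Propane hands its hydrogen to N1 and its central carbon to C6. In the chain between them the double bonds shift. N1-C8 drops to a single bond, C8-N2 rises to a double bond, and C6-N2 drops to a single bond. The methylene double bond on C6 is drawn the same on both sides. N1 ends as an amino group, and C6 carries the isopropyl group.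

Counting round the reacting atoms: C7, H7, N1, C8, N2, C6 and back to C7. That is a ring of six atoms at the transition state.

Questions to carry along the path. How high is the barrier? Where on the path does the transition state lie? How do the lengths and bond orders of C7-C6, N1-H7 and C7-H7 stand at a point on the reactant side and at a point on the product side? Does the path show an intermediate?

Conventions, so that I can reread this later: by bond order is meant the Wiberg bond order in the IAO basis, by charge the IAO charge. For the energies, barriers are counted from the complex of the two partners; unless something else is named they are given in electronic energy, in the gas phase, at B3LYP-D3(BJ)/def2-SVP.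

Start on the reactant side, and look at the hydrogen H7 between C7 and N1 and at the gap from C7 to C6. In the calculation, 26% into the stretch of the path in which the bonds change, the electronic energy at B3LYP-D3(BJ)/def2-SVP in the gas phase stands at 25.8 kcal/mol above the complex of the two partners; C7-C6 is 2.36 Å long (bond order 0.09), N1-H7 is 1.78 Å long (0.08), C7-H7 is 1.11 Å long (0.77).

Next thing to look at is the top. As for its place, the transition state lies at 52% of the stretch of the path in which the bonds change. At that spot, 52% into the stretch of the path in which the bonds change, the electronic energy at B3LYP-D3(BJ)/def2-SVP in the gas phase stands at 37.7 kcal/mol above the complex of the two partners; C7-C6 is 2.16 Å long (bond order 0.36), N1-H7 is 1.37 Å long (0.39), C7-H7 is 1.33 Å long (0.44). The computed saddle point gives a barrier in electronic energy above the complex of the two partners at B3LYP-D3(BJ)/def2-SVP in the gas phase that comes to 37.7 kcal/mol. A single-point energy on the same geometry gives a barrier in electronic energy above the complex of the two partners at ωB97M-V/def2-TZVP//B3LYP-D3(BJ)/def2-SVP in the gas phase that comes to 41.9 kcal/mol. Judged by how far the bond changes have come, the transition state is central.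

Now each of the three bonds on its own. For the carbon-hydrogen bond, C7-H7 reaches half of its change at 51% of the stretch of the path in which the bonds change. For the bond from nitrogen to the hydrogen, N1-H7 reaches half of its change at 54% of that stretch. For the carbon-carbon bond, C7-C6 reaches half of its change at 58% of that stretch.

On the question of an intermediate, the path runs in one stage.

Last, the product side: check where H7 now stands relative to N1 and C7, and what length the carbon-carbon contact has. There, 75% into the stretch of the path in which the bonds change, the electronic energy at B3LYP-D3(BJ)/def2-SVP in the gas phase stands at 16.9 kcal/mol above the complex of the two partners; C7-C6 is 2.04 Å long (bond order 0.73), N1-H7 is 1.03 Å long (0.82), C7-H7 is 1.81 Å long (0.06).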